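What barrier does the step `CO[CH:9]=[CH2:3].N#Cc1cccc([C:2](=[O:7])[O:4][OH:8])c1>>CO[C@H:9]1[CH2:3][O:8]1.N#Cc1cccc([C:2]([OH:7])=[O:4])c1` have, and what does its transition state look like?

The forecaster pictured the carbon-carbon double bond attacking the electrophilic oxygen O8. As drawn, from left to right, this step is an epoxidation of an alkene by a peracid (the Prilezhaev reaction). Partner A is `[CH2:3]=[CH:9]OC`, which bears C3 and C9, and partner B is `N#Cc1cccc([C:2](=[O:7])[O:4][OH:8])c1`, which bears C2, O4, H8, O7 and O8.

The structures as drawn give the starting point. C3 is the methylene end of the double bond of partner A, and C9, its other end, bears the methoxy group. Partner B carries a cyano group on its ring, meta to the carbon that bears C2. C3-O8, C9-O8 and H8-O7 form, while O8-H8 and O8-O4 break. C3-C9 drops to a single bond. In the carboxyl unit O4-C2 rises to a double bond and C2-O7 drops to a single bond.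

The forecaster reasoned that the methoxy group on C9 would make the double bond much more nucleophilic. The forecaster argued that the cyano group would draw electron density from the ring and the carboxyl. That pull should make the peroxide oxygen more electrophilic and the departing carboxylate a better leaving group. Both effects should bring the barrier down and give an earlier transition state than an unactivated alkene would have. At such a transition state the proton transfer should be at its very start. H8 should remain bound to O8, at a distance close to the normal one. The forecaster assumed that O8-O4 must stretch for the oxygen to move, but that the nucleophilic double bond would keep the stretch from being large. The forecaster concluded that the geometry would be reactant-like and the transition state early.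

Now the answer, starting with the energy. The setting, unless another is named: electronic energy, ωB97M-V/def2-TZVP//B3LYP-D3(BJ)/def2-SVP, the gas phase, with a barrier measured from the separated molecules. What does each partner pay to reach the saddle point? The electronic distortion energy of partner A at B3LYP-D3(BJ)/def2-SVP in the gas phase, 2.2 kcal/mol, is smaller than that of partner B, 24.5 kcal/mol. Against this cost stands an electronic interaction energy of -19.4 kcal/mol between the two distorted partners at the transition state at B3LYP-D3(BJ)/def2-SVP in the gas phase. The 2.2 kcal/mol of electronic energy to distort partner A, the 24.5 kcal/mol of electronic energy to distort partner B and the electronic interaction energy of -19.4 kcal/mol between them add up to the barrier of 7.3 kcal/mol in electronic energy above the separated molecules at B3LYP-D3(BJ)/def2-SVP in the gas phase. The height that the question asks for is a barrier of 18.9 kcal/mol at ωB97M-V/def2-TZVP//B3LYP-D3(BJ)/def2-SVP in the gas phase, in electronic energy, above the separated molecules. The blind forecast of 11.0 kcal/mol for the barrier in electronic energy above the separated molecules at ωB97M-V/def2-TZVP//B3LYP-D3(BJ)/def2-SVP in the gas phase turned out 7.9 kcal/mol too low.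

The whole step comes with a -50.7 kcal/mol reaction energy at ωB97M-V/def2-TZVP//B3LYP-D3(BJ)/def2-SVP in the gas phase, in electronic energy, between the separate, relaxed molecules of the two sides. On the form of the path, the path runs in one stage.

The geometry comes next, beginning with the bond that holds the proton. The optimised structures have an O8-H8 distance of 0.99 Å at the reactant end of the path and an O8-H8 distance of 1.00 Å at the transition state. The forecast of 1.02 Å for O8-H8 turned out 0.02 Å too long, which counts as a hit.

The peroxide bond is the second one to examine, with an O8-O4 distance of 1.42 Å at the reactant end of the path and an O8-O4 distance of 1.81 Å at the transition state. The forecast of 1.85 Å for O8-O4 turned out 0.04 Å too long, which counts as a hit.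

What of the bonds that are being made? C9-O8 at the transition state, 2.42 Å, is longer than C3-O8, 2.01 Å. In the finished ring the calculation has a C3-O8 distance of 1.44 Å at the product end of the path and a C9-O8 distance of 1.44 Å. On the proton's side, H8-O7 at the transition state, 1.70 Å, is longer than O8-H8, 1.00 Å.

Distances alone leave open how far each bond has come, and for that the electronic structure is needed. By bond order is meant the Wiberg bond order in the IAO basis, by charge the IAO charge, at B3LYP-D3(BJ)/def2-SVP. The bond order of C3-O8 at the transition state, 0.35, is larger than that of C9-O8, 0.13. The bond order of O8-O4 at the transition state, 0.53, is smaller than that of O8-H8, 0.74. Inside the carboxyl unit the computed values are a bond order of 1.29 for O4-C2 at the transition state and a bond order of 1.58 for C2-O7. On O4 the calculation has -0.16 e on O4 at the reactant end of the path and -0.34 e on O4 at the transition state.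

Now the sequence of events along the path. Along the path O8-O4 changes before O8-H8. Along the path C3-O8 changes before C9-O8. For the proton, along the path H8-O7 and O8-H8 change together.

How far has each bond travelled at the saddle point? O8-O4 has covered 46% of the way to its product bond order at the transition state, and C3-O8 has covered 38% of the way to its product bond order. C9-O8 has covered 15% of the way to its product bond order. For the proton's two bonds, H8-O7 has covered 8% of the way to its product bond order, and O8-H8 has covered 6% of the way to its product bond order. On average the several forming and breaking bonds stand at 23% of their change in bond order, with a synchronicity of 0.57 at the transition state. The blind forecast that the transition state would be early holds: the saddle point is early.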